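Question: in the step `C(C[CH:7]=[O:8])O[CH3:4]>>C1C[C@@H:7]([OH:8])[CH2:4]O1`, which bonds change between which atoms, and what barrier does the step have?

The reactant `[CH3:4]OCC[CH:7]=[O:8]` is an open chain with an aldehyde group at one end and a methyl ether at the other. C7 is the aldehyde carbon: it bears one hydrogen, a double bond to O8 and a methylene group of the chain. C4 is the methyl carbon of the ether: it bears three hydrogens, H4 among them, and the ether oxygen. Two methylene groups stand between the ether oxygen and C7, so the path along the chain from C4 to C7 runs over that oxygen and those two carbons. Both reacting carbons belong to this one molecule, and the step has one reactant and one product. Its class: steps of two public data sets, computed anew, in which bonds between the same elements form, break and change their order in the same pattern.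

Two bonds form and one breaks, and a fourth changes its order. H4 passes from C4 to O8: the C4-H4 bond breaks and the O8-H4 bond forms. Between the methyl carbon and the aldehyde carbon, the C4-C7 bond forms. The C7-O8 bond drops to a single bond. At the saddle point the reacting atoms C4, C7, O8 and H4 form a ring of four atoms.

The C4-C7 bond closes a ring of five atoms in the product `[OH:8][C@@H:7]1CCO[CH2:4]1`: C4, C7, the two methylene carbons and the ether oxygen. C7 now bears a hydroxyl group, made up of O8 and the former H4, and one hydrogen, and it is drawn as a stereocentre. C4 is now a ring methylene group with two hydrogens, standing between C7 and the ether oxygen.

Barriers from the minimum at the reactant end of the path, in electronic energy, in the gas phase, on geometries optimised at B3LYP-D3(BJ)/def2-SVP. The barrier of this step: 79.6 kcal/mol at B3LYP/def2-SVP; 79.0 kcal/mol at B3LYP-D3(BJ)/def2-SVP; the move, -0.6 kcal/mol. Of its class 95 steps are computed alike: for them that move has a median of -0.5 kcal/mol, and eight of ten lie between -1.4 kcal/mol and 0.0 kcal/mol: this step lies inside that span. A small median move, -0.5 kcal/mol: what counts on a next step of this class computed alike is the allowance, 0.9 kcal/mol around the barrier at B3LYP/def2-SVP with the median added: it held in eight of ten or more of these steps. For this step too the sum came within the allowance: 79.1 kcal/mol, 0.1 kcal/mol from its barrier at B3LYP-D3(BJ)/def2-SVP; taken as it is, the barrier at B3LYP/def2-SVP misses that at B3LYP-D3(BJ)/def2-SVP by 0.6 kcal/mol; this step is one of the 95 steps counted.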